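Two bonds have to be made in `O=C(C(F)(F)F)[C:4]#[N+:8][S-:7].C[N:2]=[CH2:5]>>C[N:2]1[C:4](C(=O)C(F)(F)F)=[N:8][S:7][CH2:5]1`: C4-N2 and S7-C5. No two atoms joined on the left are parted on the right. C4-N8, drawn triple on the left, is drawn double on the right, and N2-C5 drops to a single bond.

The step drawn here, read from left to right, is a 1,3-dipolar cycloaddition of a nitrile sulfide to an imine.

Partner A is `O=C([C:4]#[N+:8][S-:7])C(F)(F)F`, which bears C4, S7 and N8, and partner B is `[CH2:5]=[N:2]C`, which bears N2 and C5. In partner A, N8 stands between C4 and S7, and C4 carries a carbonyl group that bears a trifluoromethyl group. In partner B, N2 carries a methyl group and C5 is a methylene end. The product holds a five-membered ring. How long are the two new bonds at the saddle point, with both ends of the ring still to be closed?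

The saddle point of the calculation, with a single imaginary frequency of 168i cm-1, has 2.02 Å for C4-N2 and 3.49 Å for S7-C5 at the transition state. For comparison, the minimum on the product side has a C4-N2 distance of 1.38 Å at the product end of the path and an S7-C5 distance of 1.85 Å.

Distances alone leave open how far each bond has come. By bond order is meant the Wiberg bond order in the IAO basis, by charge the IAO charge, at B3LYP-D3(BJ)/def2-SVP. Which of the two new bonds has come further? The bond order of S7-C5 at the transition state, 0.05, is smaller than that of C4-N2, 0.32. Along the path, C4-N2 has covered 22% of the way to its product bond order at the transition state, and S7-C5 has covered 4% of the way to its product bond order. At the transition state, S7-C5 is less advanced than C4-N2. In the motion across the saddle, C4-N2 makes up 65% of the stretching of the two forming bonds in the imaginary mode, and S7-C5 makes up 35% of the stretching of the two forming bonds in the imaginary mode. The two multiple bonds at that point show a C4-N8 bond order of 2.07 at the transition state and an N2-C5 bond order of 1.91.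

Where between the two ends does the saddle point lie? On average the two forming bonds stand at 13% of their change in bond order, and the saddle point is early.

Which partner gives electrons to the other? Partner B has given up 0.25 e of charge at the transition state, and partner A has taken up 0.25 e of charge at the transition state. At the nitrogen of the imine, the path runs from N2 with a charge of -0.21 e at the reactant end of the path to N2 with a charge of -0.13 e at the transition state.

What does it cost to bend each partner into shape? For the energies, unless something else is named, an energy here is an electronic energy with zero-point energy at ωB97M-V/def2-TZVP on geometries from B3LYP-D3(BJ)/def2-SVP in the gas phase and a barrier is counted from the complex of the two partners. The bending itself is a separate matter: the electronic distortion energy of partner B at B3LYP-D3(BJ)/def2-SVP in the gas phase, 0.6 kcal/mol, is smaller than that of partner A, 7.4 kcal/mol. Set against this stands an electronic interaction energy of -13.7 kcal/mol between the two distorted partners at the transition state at B3LYP-D3(BJ)/def2-SVP in the gas phase.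

How high is the barrier, then? The calculation gives a barrier of 3.3 kcal/mol at ωB97M-V/def2-TZVP//B3LYP-D3(BJ)/def2-SVP in the gas phase, in electronic energy with zero-point energy, above the complex of the two partners.

And where does the step end? Past the saddle point comes a reaction energy of -46.7 kcal/mol at ωB97M-V/def2-TZVP//B3LYP-D3(BJ)/def2-SVP in the gas phase, in electronic energy with zero-point energy, between the minima at the two ends of the path.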